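I start with what is drawn. One molecule is `C=[C:1]=[NH:7]`: C1 is the middle carbon, with a methylene end on one side and the imine nitrogen N7, which bears a hydrogen, on the other. The second molecule is `[H]/N=[c:2]1/o[c:4]1=O`. It is a ring of three atoms: C2, an oxygen, and C4. C2 carries an exocyclic imine group. C4 carries an exocyclic oxygen. The ring oxygen joins both carbons.

Now the product, `[H]/N=[C:2]1/O[C:4](=O)[NH:7][C:1]1=C`. It is a ring of five atoms. I walk round it: C2, the ring oxygen, C4, N7, C1, and back to C2. The methylene end still hangs on C1, outside the ring. The imine group still sits on C2, and the exocyclic oxygen still sits on C4.

I list the changes. C2-C1 forms. N7-C4 forms. C4-C2 breaks. N7-C1 is drawn double in the reactant and drops to a single bond in the product. In the product N7 and C1 stand between C4 and C2. At the transition state the reacting atoms C1, N7, C4 and C2 form a ring of four atoms.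

My questions are these. Do the bonds change together or one after the other? Where on the path does the transition state lie? How high is the barrier?

I need conventions to go on. For the energies, barriers are counted from the complex of the two partners; unless something else is named they are given in electronic energy, in the gas phase, at B3LYP-D3(BJ)/def2-SVP. For the bonds, the bond orders are of Wiberg's kind, in the IAO basis.

I go to the top of the path and look at the four-atom ring there, at each of the two new contacts and at the bond of the small ring that has to open. In the calculation, 49% into the stretch of the path in which the bonds change, the electronic energy at B3LYP-D3(BJ)/def2-SVP in the gas phase stands at 40.7 kcal/mol above the complex of the two partners; C2-C1 is 2.40 Å long (bond order 0.17), N7-C4 is 1.48 Å long (0.83), C4-C2 is 1.69 Å long (0.54). That point is the summit itself: the transition state comes at 49% of the stretch of the path in which the bonds change.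

The height is my next question. The path's own value is a barrier in electronic energy above the complex of the two partners at B3LYP-D3(BJ)/def2-SVP in the gas phase that comes to 40.7 kcal/mol. A single-point energy on the same geometries yields a barrier in electronic energy above the complex of the two partners at ωB97M-V/def2-TZVP//B3LYP-D3(BJ)/def2-SVP in the gas phase that comes to 45.5 kcal/mol.

Next I move on toward the product end. What I want to see there is the carbon-carbon contact that closes the five-membered ring, and what remains of the old ring bond. Computed at that place, 74% into the stretch of the path in which the bonds change, the electronic energy at B3LYP-D3(BJ)/def2-SVP in the gas phase stands at 1.6 kcal/mol above the complex of the two partners; C2-C1 is 2.10 Å long (bond order 0.66), N7-C4 is 1.41 Å long (1.03), C4-C2 is 1.98 Å long (0.08).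

That leaves the question of sequence for the two new bonds. The bond orders followed from end to end show that along the path C2-C1 lags behind N7-C4.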